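`CO[C:2]1=[C:9](Cl)[CH2:7][O:3][C:6](=O)[CH2:1]1>>CO[C:2]([C:9](Cl)=[CH2:7])=[CH2:1].O=[C:6]=[O:3]`

`CC[C:2]1=[C:9](Cl)[CH2:7][O:3][C:6](=O)[CH2:1]1>>CC[C:2]([C:9](Cl)=[CH2:7])=[CH2:1].O=[C:6]=[O:3]`

Each of the two reactions drawn here, read from left to right, is a retro-hetero-Diels-Alder loss of carbon dioxide from a 3,6-dihydro-2-pyranone to a diene.

The methoxy member and the ethyl member share one six-membered ring of five carbons and one oxygen, a cyclic ester with a chlorine on one alkene carbon. Read round the ring, C2 is double-bonded to C9, which bears the chlorine; C9 is joined to the methylene carbon C7, C7 to the ring oxygen O3, O3 to the carbonyl carbon C6, and C6 through the methylene carbon C1 to C2. In both reactions C1-C6 and C7-O3 break, and no bond forms between atoms that were apart. C1-C2 and C9-C7 each rise to a double bond, O3-C6 rises to a double bond, and C2-C9 drops to a single bond. The one group that is changed stands on C2: a methoxy group in the methoxy member, an ethyl group in the ethyl member. Two of the ring bonds of C2 change order, and C2 stands next to C1, an end of the breaking C1-C6 bond. The products are carbon dioxide, made of C6, O3 and the carbonyl oxygen, and the open-chain diene of C1, C2, C9 and C7, which keeps the chlorine and the changed group.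

The two barriers have the same kind of zero: the reactant at its lowest located minimum; the geometries come from B3LYP-D3(BJ)/def2-SVP for both levels; a gap is called only where it is larger than 1.0 kcal/mol; every barrier below is an electronic energy in the gas phase.

At B3LYP-D3(BJ)/def2-SVP one finds a barrier of 32.5 kcal/mol for the methoxy member and of 39.9 kcal/mol for the ethyl member: the methoxy member has the lower barrier, by 7.4 kcal/mol.

The barriers at ωB97M-V/def2-TZVP are 35.8 kcal/mol for the methoxy member and 45.3 kcal/mol for the ethyl member; between the two lies a gap of 9.5 kcal/mol, the methoxy member being the lower.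

The barriers move by +3.3 kcal/mol for the methoxy member and by +5.4 kcal/mol for the ethyl member between B3LYP-D3(BJ)/def2-SVP and ωB97M-V/def2-TZVP: the gap (the ethyl member's barrier less the methoxy member's) goes from +7.4 kcal/mol to +9.5 kcal/mol and so moves by 2.1 kcal/mol.

Taking the counted pairs of the class together, 387 pairs of 306 reactions, a barrier's move has a median size of 5.7 kcal/mol, a gap's move one of 0.6 kcal/mol, and eight of ten gaps move by no more than 1.3 kcal/mol; where the gap is called at B3LYP-D3(BJ)/def2-SVP, in 267 pairs, the order holds at ωB97M-V/def2-TZVP in 226, turns in none and is too close to call in 41; this pair is one of those counted.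

If a further pair of this class is in question, the estimate of the gap at ωB97M-V/def2-TZVP is the gap at B3LYP-D3(BJ)/def2-SVP, to within 1.3 kcal/mol in eight cases of ten; a single barrier is another matter: its median move, 5.7 kcal/mol, is at least twice the gap's, 0.6 kcal/mol; what is counted is what the change of level does to a pair's gap, not the error of either level.

For this pair the gap's move is 2.1 kcal/mol: beyond the 1.3 kcal/mol that covers eight cases of ten; the methoxy member has the lower barrier at B3LYP-D3(BJ)/def2-SVP and at ωB97M-V/def2-TZVP alike: the order holds.

How often such an estimate holds was counted on some computed cases of the class; for further cases it may hold less often.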